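Question: from the drawn structures alone, how high is the barrier of this four-centre shift of a carboxamide group, how long are the two partial bonds at its saddle point, and where between reactant and product does that saddle point stand?

The forecaster could see the two structures, the list of bonds that change, the level of theory and the medium. It could see no energy, no distance and no bond order. The reaction is `[H]/N=[C:8]([C:6](N)=O)/[C:2](C)=[C:4](\C)N>>C[C:2](=[C:8]=N)[C:4](C)(N)[C:6](N)=O`. In the reactant `[H]/N=[C:8]([C:6](N)=O)/[C:2](C)=[C:4](\C)N` the amide carbon C6 is bonded to the imine carbon C8. C8 is bonded to C2, and C2 is doubly bonded to C4, which carries a methyl group and an amino group. In the product `C[C:2](=[C:8]=N)[C:4](C)(N)[C:6](N)=O` C6 is bonded to C4. Between the two pictures C6-C4 forms and C6-C8 breaks. C8-C2 rises to a double bond, and C2-C4 drops to a single bond. The four reacting atoms C2, C4, C6 and C8 form a ring at the transition state.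

The forecaster pictured an internal attack of C4 on the carbonyl carbon C6. It reasoned that the amino group on C4 would push electron density onto C4 (a mistake, since an enamine's amino group makes the far carbon, here C2, the nucleophilic one), and that the imine nitrogen on C8 would take up the electron pair left by the breaking bond. The forecaster judged that orbital overlap in so small a ring should be poor. It expected the amino group, the carbonyl group and the imine nitrogen to ease the shift, so that the barrier would be lowered by their help. The forecaster thought that the product would lie above the reactant in energy, because a conjugated system would be traded for a cumulated one and an unconjugated amide. From this it inferred that the transition state should be late. It expected the two partial bonds to be of like length, with the forming bond the shorter of the two.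

Now the calculation, geometry before energy. At the saddle point it gives lengths of 2.23 Å for C6-C4 and 2.03 Å for C6-C8 at the transition state. For what follows, the bond orders are of Wiberg's kind, in the IAO basis and the charges are IAO charges, at B3LYP-D3(BJ)/def2-SVP on the data set's geometries. On each of the two bonds to C6: C6-C4 has made 31% of its change in bond order at the transition state, and C6-C8 has made 58% of its change in bond order. The calculation also gives C8-C2 with a bond order of 1.55 and C2-C4 with a bond order of 1.10. The spread among the changing bonds is expressed by a synchronicity of 0.70 at the transition state.

For the energies a convention is needed: barriers are counted from the reactant as the data set optimised it on its own; unless something else is named they are given in electronic energy, in the gas phase, at B3LYP-D3/TZVP. Bond orders and charges are ours, at B3LYP-D3(BJ)/def2-SVP on the geometries of the RGD1 data set; the energies are that set's own, at B3LYP-D3/TZVP; the set assigned the saddle point to this reaction with a trained classifier, and it reports no path followed from it at a DFT level. The calculation gives a barrier of 68.4 kcal/mol in electronic energy at B3LYP-D3/TZVP in the gas phase (above the reactant as the data set optimised it on its own). Between the two sides it gives a 14.0 kcal/mol reaction energy in electronic energy at B3LYP-D3/TZVP in the gas phase (between the molecules of the two sides, each as the data set optimised it on its own). For the way back it gives a 54.4 kcal/mol reverse barrier in electronic energy at B3LYP-D3/TZVP in the gas phase (above the product as the data set optimised it on its own).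

The verdicts, item by item. On the forming bond: the blind forecast of 1.98 Å for C6-C4 at the transition state was 0.25 Å too short. On the breaking bond: the forecast of 2.05 Å for C6-C8 was 0.02 Å too long, which counts as a hit. On the position of the saddle point: the blind forecast that the transition state would be late does not hold: the saddle point is central. On the barrier: the blind forecast of 38.0 kcal/mol for the barrier in electronic energy at B3LYP-D3/TZVP in the gas phase (above the reactant as the data set optimised it on its own) was 30.4 kcal/mol too low.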